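`C/[CH:1]=[CH:7]/Cl.Fc1c(F)c(F)c([C:4](=[O:5])[O:2][OH:9])c(F)c1F`

We begin with what sits on the reacting atoms. In the first molecule, C1 carries a methyl group, C7 carries a chlorine, and a double bond joins the two carbons. In the second, C4 carries a benzene ring with five fluorines, a carbonyl oxygen O5 and the oxygen O2. O2 is bonded to O9, and O9 carries H9. Let us write the whole step on the board: `C/[CH:1]=[CH:7]/Cl.Fc1c(F)c(F)c([C:4](=[O:5])[O:2][OH:9])c(F)c1F>>C[C@H:1]1[C@H:7](Cl)[O:9]1.Fc1c(F)c(F)c([C:4]([OH:5])=[O:2])c(F)c1F`. As drawn, from left to right, this step is an epoxidation of an alkene by a peracid (the Prilezhaev reaction). Reading the two sides, we see that C1-O9 and C7-O9 form, O9-O2 breaks, O9-H9 breaks and H9-O5 forms.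

Next to this we pin up what a forecaster would say from the structures alone. The forecaster reasoned that the methyl group on C1 would help the attack on O9 and that the chlorine on C7 would slow it by more. The five fluorines should make O9 more electrophilic and lower the barrier considerably. The forecaster expected these effects to balance at a barrier a bit above that of a very reactive peracid with a simple alkene. The forecaster reasoned that stretching the weak O9-O2 bond would drive the oxygen transfer. H9 should stay on O9 at the saddle point and hop to O5 only once the carboxylate fragment has separated. It expected O9-O2 to change before H9-O5. The forecaster pictured two stages through one transition state: oxygen transfer with cleavage of O9-O2, then the proton relay. The forecaster expected a quite exothermic reaction and long carbon-oxygen bonds at the saddle point, so it judged the transition state to be early.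

Now we walk the path from the reactant end, and two conventions go up first. What follows is electronic energy at B3LYP-D3(BJ)/def2-SVP in the gas phase, with each barrier counted from the complex of the two partners, wherever nothing else is named. By bond order is meant the Wiberg bond order in the IAO basis, by charge the IAO charge.

Where does the transition state lie? The transition state lies at 36% of the stretch of the path in which the bonds change. Let us put O9 and its partners up on the board: once 36% of the stretch of the path in which the bonds change lies behind, the electronic energy at B3LYP-D3(BJ)/def2-SVP in the gas phase has come to 16.6 kcal/mol above the complex of the two partners; C1-O9 measures 1.97 Å (bond order 0.35), C7-O9 measures 2.21 Å (0.24), H9-O5 measures 1.68 Å (0.13), O9-H9 measures 1.01 Å (0.73), O9-O2 measures 1.84 Å (0.50). We write two heights for that saddle point beside them: a barrier of 26.1 kcal/mol in electronic energy above the complex of the two partners at ωB97M-V/def2-TZVP//B3LYP-D3(BJ)/def2-SVP in the gas phase, then a barrier of 16.6 kcal/mol in electronic energy above the complex of the two partners at B3LYP-D3(BJ)/def2-SVP in the gas phase. The blind forecast of 14.0 kcal/mol for the barrier in electronic energy above the complex of the two partners at B3LYP-D3(BJ)/def2-SVP in the gas phase was 2.6 kcal/mol too low. Its place on the path comes next: the blind forecast that the transition state would be early holds: early or late is judged here by the bond orders: on average the several forming and breaking bonds have come 27% of their way at the transition state (early under 40%, late over 60%), which makes it early; the place on the way, in per cent of the stretch, is a second measure.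

Do the bonds change together or one after the other? The blind forecast that the path would run in two stages does not hold: along the path the bonds change in one stage. Turning to the sequence of O9-O2 and H9-O5, the forecast that O9-O2 would change before H9-O5 along the path holds: along the path O9-O2 changes before H9-O5. O9-O2 is half changed at 37% of the stretch of the path in which the bonds change. For H9 itself, along the path H9-O5 and O9-H9 change together.

Now we look again at H9 and O2: once 77% of the stretch of the path in which the bonds change lies behind, the electronic energy at B3LYP-D3(BJ)/def2-SVP in the gas phase has come to 1.0 kcal/mol below the complex of the two partners; C1-O9 measures 1.53 Å (bond order 0.82), C7-O9 measures 1.86 Å (0.58), H9-O5 measures 1.52 Å (0.28), O9-H9 measures 1.11 Å (0.57), O9-O2 measures 2.21 Å (0.09). At 77% of that stretch the path is not yet at its end: the energy there lies 59.3 kcal/mol above the minimum at the product end of the path. The calculation gives a reaction energy of -60.3 kcal/mol in electronic energy between the minima at the two ends of the path at B3LYP-D3(BJ)/def2-SVP in the gas phase.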